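Let us begin at the reactant end of the path, where you have two separate molecules and no bond has started to change. The step as drawn is `CC(=O)[C:4]#[N+:8][O-:7].CS[C:9]#[C:6]C>>CS[c:9]1[c:4](C(C)=O)[n:8][o:7][c:6]1C`. The step drawn here, read from left to right, is a 1,3-dipolar cycloaddition of a nitrile oxide to an alkyne.

What do you have on the left? The first molecule is `CC(=O)[C:4]#[N+:8][O-:7]`. Read it from the labelled atoms: C4 is triple-bonded to N8, and N8 is bonded to O7. N8 carries a formal positive charge and O7 a formal negative charge, and the chain of C4, N8 and O7 is the nitrile oxide. What sits on it? C4 bears an acetyl group, so a carbonyl carbon stands directly next to this reacting carbon. N8 and O7 bear no further group.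

The second molecule is `CS[C:9]#[C:6]C`. Its triple bond joins C9 and C6, and that is the alkyne. Are its two ends alike? They are different. C9 bears a sulfur atom, and that sulfur carries a methyl group. C6 bears a methyl group directly.

Now, which end of the alkyne goes to which end of the nitrile oxide? Read the product: `CS[c:9]1[c:4](C(C)=O)[n:8][o:7][c:6]1C`. C4-C9 forms, so the carbon with the acetyl group is joined to the carbon with the sulfur. O7-C6 forms, so the oxygen is joined to the carbon with the methyl group. Those are the two new bonds, and with them a ring closes that runs from C4 to N8, to O7, to C6, to C9 and back to C4.

What becomes of the bonds you started with? C4-N8 is a triple bond on the left and a ring bond on the right. C9-C6 is likewise a triple bond on the left and a ring bond on the right. N8-O7 remains a link in the ring. Every atom of both molecules ends up in the product, and nothing leaves. The acetyl group stays on C4, the sulfur with its methyl group on C9, and the methyl group on C6, so C9 has the acetyl-bearing carbon on one side and the methyl-bearing carbon on the other.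

Between the two ends of the path lies the saddle point, and there the reacting atoms form a ring of five atoms: C4, N8, O7, C6 and C9.

At B3LYP-D3(BJ)/def2-SVP in the gas phase: electronic energies, counted from the complex of the two partners; a bond's progress is the share made of its change in Wiberg bond order between the path's two ends. The step has a barrier of 19.6 kcal/mol and a reaction energy of -74.0 kcal/mol. The saddle point in numbers: C4-C9 2.30 Å (bond order 0.24) and O7-C6 2.42 Å (bond order 0.16). At the saddle point the two forming bonds have come 17% of their way on the mean; its class, 118 steps computed alike, has a median of 18%, with eight of ten from 16% to 20%: this step lies at the lower edge of that span. Of these steps the half with a reaction energy of -76.2 kcal/mol or under has its saddle points at a median of 17%, the other half at 19%: in this class the bonds have come less far at the saddle points of the more downhill steps; this step is of the less downhill half. Three classes computed alike, in the order of their median reaction energies, each with that median and with the median of how far the bonds have come at its saddle points: this step's own class, 118 steps: -76.2 kcal/mol, 18%; 94 steps of the kind a six-electron ring closure of a dienylketene to a cyclohexa-2,4-dienone: -28.2 kcal/mol, 28%; 143 steps of the kind a [2+2] cycloreversion of a beta-lactone to a ketene and a carbonyl compound: +25.4 kcal/mol, 62%.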